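What barrier does the step `O=C(C(F)(F)F)[C:4]1=C[CH:3]=[CH:6][CH2:7][CH2:8]1.O=C1OC(=O)[CH:1]=[CH:9]1>>O=C(C(F)(F)F)[c:4]1c[cH:3][cH:6][cH:7][cH:8]1.O=C1OC(=O)[CH2:1][CH2:9]1` have, and what do I allow for on a next step of its class?

The bonds to be made are H7-C9 and H8-C1, and the bonds to be broken are H7-C7 and C8-H8. As drawn, from left to right, this step is a transfer of two hydrogens from a dihydroarene to an alkene, drawn as one step.

The hydrogens come from `O=C([C:4]1=C[CH:3]=[CH:6][CH2:7][CH2:8]1)C(F)(F)F`, a six-membered carbon ring. Start at C4, which carries the trifluoroacetyl group: a ketone carbonyl with a trifluoromethyl group on its other side. C4 is double-bonded to a ring carbon without a label, that carbon is joined to C3, and C3 is double-bonded to C6. The ring therefore holds a conjugated diene, with the ketone attached at one of its ends. C6 is joined to C7, C7 to C8, and C8 closes the ring at C4. C7 and C8 are neighbouring methylene carbons, the two saturated atoms of the ring. H7 is one of the two hydrogens on C7, and H8 is one of the two on C8.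

The hydrogens go to `O=C1[CH:9]=[CH:1]C(=O)O1`, a five-membered cyclic anhydride. C1 and C9 are its alkene carbons, and each bears one hydrogen and one carbonyl carbon of the ring.

H7 passes from C7 to C9, and H8 passes from C8 to C1. C9-C1 drops to a single bond. C7-C8, C7-C6 and C8-C4 each gain double-bond character, and C3-C6, drawn double in the reactant, becomes a bond of a benzene ring. New in `O=C([c:4]1c[cH:3][cH:6][cH:7][cH:8]1)C(F)(F)F` is that benzene ring, with the trifluoroacetyl group on C4 and one hydrogen on each of C7 and C8. New in `O=C1[CH2:9][CH2:1]C(=O)O1` is the saturated anhydride ring, with two hydrogens on each of C1 and C9.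

Barriers from the separated molecules, in electronic energy, in the gas phase, on geometries optimised at B3LYP-D3(BJ)/def2-SVP. 20.3 kcal/mol at B3LYP-D3(BJ)/def2-SVP, 31.5 kcal/mol at ωB97M-V/def2-TZVP: this step's barrier moves by +11.2 kcal/mol between the two. The 32 steps of its class computed alike show +11.4 kcal/mol in the median for that change, eight of ten between +10.8 kcal/mol and +11.9 kcal/mol: this step lies inside that span. Add the class's median to a barrier at B3LYP-D3(BJ)/def2-SVP: in eight of ten or more of these steps the sum lay within 0.6 kcal/mol of the barrier at ωB97M-V/def2-TZVP; on a next step of the class allow for as much. This step's own sum, 31.7 kcal/mol, misses its barrier at ωB97M-V/def2-TZVP by 0.2 kcal/mol: within the allowance; taken as it is, the barrier at B3LYP-D3(BJ)/def2-SVP misses that at ωB97M-V/def2-TZVP by 11.2 kcal/mol; this step is one of the 32 steps counted.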